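Which bonds are made and which are broken in `O=S(/[CH:3]=[CH:8]/c1c(Cl)cccn1)(=O)c1c(Cl)cccc1.[cH:9]1[cH:2][cH:7]o[cH:6]1>>[C@@H:8]1(c2c(cccn2)Cl)[C@@H:7]2[CH:2]=[CH:9][C@H:6]([C@H:3]1S(c1c(cccc1)Cl)(=O)=O)O2`? C8-C7 and C3-C6 form. C3-C8 becomes a single bond, C7-C2 and C9-C6 each drop to a single bond, and C2-C9 turns into a double bond. In kind, the step is a Diels-Alder reaction. A neural network potential named OrbMol v2 provided the structures and energies. The potential was fitted to ωB97M-V with def2-TZVPD. A small network taught on like steps at the potential's target DFT level corrected both geometries and energies.

Before trusting any picture of this step, what has to be known about the reacting atoms? C3 carries the sulfonyl group with its chlorophenyl ring. C8 carries the pyridine ring with its chlorine, joined through the carbon next to the ring nitrogen. C7 and C6 are the two furan carbons bonded to the ring oxygen, and in the product that oxygen bridges them. The two alkene carbons carry different groups. Are the two new bonds equal at the saddle point, or is one shorter than the other? Settling that takes a computed geometry. As for the distances, C3-C6 at the transition state, 2.09 Å, is shorter than C8-C7, 2.17 Å.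

Distances leave a further matter open: how much bonding do they carry? Here, GFN2-xTB gave charges and Wiberg bond orders. The two new bonds stand at a bond order of 0.31 for C8-C7 at the saddle and a bond order of 0.38 for C3-C6. What of the bonds that change order without being new? The alkene carbons show a bond order of 1.44 for C3-C8. The furan ring shows a bond order of 1.32 for C7-C2, a bond order of 1.55 for C2-C9 and a bond order of 1.30 for C9-C6.

Does charge move between the partners, and in which sense? In the calculation, the furan has given up electron density at the saddle point, and the substrate has taken up electron density at the saddle point.

Only now is it worth asking about energy: how large is the barrier, and what is the balance of the whole step? For these energies, gas-phase electronic energy is meant, counted from the two partners' complex. The step meets an activation barrier of 20.8 kcal/mol. The overall balance is a reaction energy of -10.6 kcal/mol from start to end of the path. The barrier is counted from a single arrangement and conformer of the partners, and a lower one is not ruled out. The sulfonyl group on the alkene lies away from the diene (exo), and the other approach is not told here.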